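The question is which bonds change in this step, between which atoms, and what barrier the step has. In `COc1ccc(-c2cc[n:7]cc2)cc1.[CH2:6]1[O:1][O:3]1>>COc1ccc(-c2cc[n+:7]([O-:1])cc2)cc1.[CH2:6]=[O:3]`, N7 is the ring nitrogen of the six-membered pyridine ring, flanked by two ring carbons that each carry one hydrogen, and it bears no substituent of its own. The ring carbon opposite N7 carries a phenyl ring, and that phenyl ring has a methoxy group at the carbon opposite the link. The partner is a three-membered ring of C6, O1 and O3, in which C6 carries two hydrogens and O1 and O3 are joined to each other as well as to C6. The step drawn here, read from left to right, is an oxidation of a pyridine at nitrogen to its N-oxide by a dioxirane. One bond forms: N7-O1, from the ring nitrogen to an oxygen of the dioxirane. Two bonds break, both at O1: O1-O3 and O1-C6, and the three-membered ring opens. O3-C6 rises to a double bond. In the N-oxide `COc1ccc(-c2cc[n+:7]([O-:1])cc2)cc1`, N7 bears O1 as its third neighbour, with a formal positive charge on N7 and a formal negative charge on O1. C6 and O3 leave as formaldehyde, `[CH2:6]=[O:3]`, with C6 carrying its two hydrogens. Barriers from the separated molecules, in electronic energy, in the gas phase, on geometries optimised at B3LYP-D3(BJ)/def2-SVP. The barrier of this step: 23.2 kcal/mol at M06-2X/def2-TZVP; 19.7 kcal/mol at ωB97M-V/def2-TZVP; the move, -3.5 kcal/mol. Computed alike, 33 steps of its class show a median move of -3.4 kcal/mol; the middle eight tenths reach from -3.6 kcal/mol to -3.2 kcal/mol: this step lies inside that span. Take the barrier at M06-2X/def2-TZVP of a next step computed alike and add the median of its class; the barrier at ωB97M-V/def2-TZVP should lie within 0.2 kcal/mol of that: no fewer than eight of ten counted steps lay within the allowance. If nothing is added, this step's barrier at M06-2X/def2-TZVP is 3.5 kcal/mol off the one at ωB97M-V/def2-TZVP; with the median added the sum reads 19.8 kcal/mol and misses by 0.1 kcal/mol: within the allowance. None of the 33 steps counted is this step.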